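`CC(=O)O/[CH:2]=[CH:3]/[CH:1]=[CH2:5].C[C:9]#[C:7]C#N>>CC(=O)O[C@H:2]1[CH:3]=[CH:1][CH2:5][C:9](C)=[C:7]1C#N`

`C/[CH:2]=[CH:3]/[CH:1]=[CH2:5].C[C:9]#[C:7]C#N>>C[C@@H:2]1[CH:3]=[CH:1][CH2:5][C:9](C)=[C:7]1C#N`

The two reactions drawn here belong to one class: read from left to right, each is a Diels-Alder reaction with an alkyne as the dienophile.

Both reactions share one alkyne, one four-carbon diene chain and one pair of new bonds. The alkyne is a nitrile: C7 carries the cyano group and C9 carries a methyl group. The diene chain runs C5, C1, C3, C2, with double bonds drawn at C5-C1 and C3-C2, and C5 is an unsubstituted methylene end. In each reaction two bonds form, C5-C9 and C2-C7, and no bond breaks. C1-C3 rises to a double bond. C5-C1 drops to a single bond, C3-C2 drops to a single bond, and C9-C7 drops from a triple to a double bond.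

The one group that is changed stands on C2. In the acetoxy member, C2 carries an acetoxy group, bound through its oxygen; in the methyl member, C2 carries a methyl group. This group sits directly on an atom that gains a bond. Each product is a six-membered carbon ring with its double bonds at C1-C3 and C9-C7. In that ring, C5 is a methylene, C7 bears the cyano group, C9 bears its methyl group, and C2 is a stereocentre bearing the changed group.

Both members' barriers are counted from the separated molecules; the geometries come from the gas phase for both media; at 1.0 kcal/mol or less a gap counts as too close to call; the kind of energy and the level stay the same throughout: electronic energy, at B3LYP-D3(BJ)/def2-SVP.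

In the gas phase, the acetoxy member has a barrier of 12.0 kcal/mol and the methyl member one of 14.8 kcal/mol; between the two lies a gap of 2.8 kcal/mol, the acetoxy member being the lower.

The acetoxy member comes to a barrier of 13.6 kcal/mol in a conductor-like polarizable continuum model of acetonitrile, the methyl member to one of 15.0 kcal/mol; the gap is 1.4 kcal/mol, and the lower barrier is the acetoxy member's.

The barriers move by +1.6 kcal/mol for the acetoxy member and by +0.2 kcal/mol for the methyl member between the gas phase and the conductor-like model of acetonitrile; the gap, the methyl member's barrier less the acetoxy member's, goes from +2.8 kcal/mol to +1.4 kcal/mol: a move of 1.4 kcal/mol.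

With 195 pairs of 214 reactions of this class counted, the same change of medium moves a barrier by 0.7 kcal/mol in the median and a pair's gap by 0.5 kcal/mol, sizes without sign; eight of ten gaps move by 0.9 kcal/mol or less; 122 of the pairs have a gap that is called in the gas phase: in the conductor-like model of acetonitrile the order is kept in 108 of these, turned round in none and too close to call in 14; the class's count takes in this pair too.

If a further pair of this class is in question, the gap in the conductor-like model of acetonitrile is estimated as the gap in the gas phase, plus or minus 0.9 kcal/mol in eight cases of ten; a single barrier moves further, though by less than twice as much: 0.7 kcal/mol in the median against 0.5 kcal/mol; none of these numbers says how accurate the continuum model is.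

This pair's own move of the gap, 1.4 kcal/mol, lies beyond the 0.9 kcal/mol that covers eight cases of ten; the acetoxy member has the lower barrier in the gas phase and in the conductor-like model of acetonitrile alike: the order holds.

How often such an estimate holds was counted on some computed cases of the class; for further cases it may hold less often.

Outside that comparison, on the same geometries, the more reliable ωB97M-V/def2-TZVP gives gas-phase barriers of 19.0 kcal/mol for the acetoxy member and 22.1 kcal/mol for the methyl member.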